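`C[CH:6]=[N+:7]=[N-:8].C/[CH:3]=[N:5]/C`

Groups at the reacting atoms, as drawn: a methyl group and one hydrogen on C6, a methyl group and one hydrogen on C3, a methyl group on N5, and nothing on N8, in `C[CH:6]=[N+:7]=[N-:8].C/[CH:3]=[N:5]/C>>C[C@@H:6]1[N:7]=[N:8][N:5](C)[C@@H:3]1C`. The step drawn here, read from left to right, is a 1,3-dipolar cycloaddition of a diazo compound to an imine. On the left stand two molecules. `C[CH:6]=[N+:7]=[N-:8]` is the diazo compound: its chain is C6, N7, N8, with a formal positive charge on N7 and a formal negative charge on N8. `C/[CH:3]=[N:5]/C` is the imine, with a double bond between C3 and N5. On the right stands one molecule, `C[C@@H:6]1[N:7]=[N:8][N:5](C)[C@@H:3]1C`, a ring of five atoms, C6, N7, N8, N5 and C3, with no formal charge anywhere. New on the product side are C6-C3 and N8-N5: two bonds form, one between two carbons and one between two nitrogens. C6-N7 drops to a single bond, and C3-N5 drops to a single bond. C6 and C3 are stereocentres in the product, each drawn with a defined configuration.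

Each reaction energy is the difference between the separate, relaxed molecules of the two sides: what the product side has, less what the reactant side has; in this class two molecules become one; the geometries, the harmonic frequencies and the energies all come from one level, B3LYP-D3(BJ)/def2-SVP in the gas phase; each species counts as an ideal gas at 1 atm, 298.15 K. This step's reaction energy is -27.0 kcal/mol in electronic energy and -7.7 kcal/mol in free energy: a correction of +19.3 kcal/mol. +15.3 kcal/mol is the entropy term by itself: two freely moving molecules have become one, which trades translation and rotation for vibration; the rest of the correction, +4.0 kcal/mol, is zero-point energy and thermal enthalpy. Over all 22,021 computed steps in which two molecules become one, whatever their class, none larger than 28 non-hydrogen atoms, around a median of +18.1 kcal/mol, four in five of the corrections lie from +16.1 kcal/mol to +19.7 kcal/mol; without a class to go by, the estimate is the electronic reaction energy plus 18.1 kcal/mol, give or take 2.0 kcal/mol. That count is mostly of cycloadditions, though, and a whole class of any kind can lie outside its margin, often at about 15 kcal/mol. +18.6 kcal/mol is the median correction of 68 counted steps of this one class; four in five of them lie from +17.5 kcal/mol to +19.5 kcal/mol; the step told here stands inside that range. The reaction energy in free energy of a further step of this class is estimated by its electronic reaction energy plus 18.6 kcal/mol, the margin being 1.1 kcal/mol (how far that range reaches from its median); such a margin covers the correction alone and says nothing of how accurate either reaction energy is. For this step the count of molecules alone leads to -8.9 kcal/mol, the calculation to -7.7 kcal/mol: a gap of 1.2 kcal/mol, inside the count's margin of 2.0 kcal/mol. Worked with the class's median, -27.0 kcal/mol plus 18.6 kcal/mol comes to -8.4 kcal/mol, 0.7 kcal/mol from the computed -7.7 kcal/mol, inside the class's margin of 1.1 kcal/mol; here the class's rule comes nearer.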